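`C/[N+:2]([CH2-:5])=[CH:9]/C.CS[C:6]#[CH:7]>>CS[C:6]1=[CH:7][C@H:9](C)[N:2](C)[CH2:5]1`

`C/[N+:2]([CH2-:5])=[CH:9]/C.Cl[C:6]#[CH:7]>>C[N:2]1[CH2:5][C:6](Cl)=[CH:7][C@H:9]1C`

Taken from left to right as drawn, each of the two reactions is a 1,3-dipolar cycloaddition of an azomethine ylide to an alkyne.

The single change between the two structures is the group on C6: a methylthio group in the methylthio member, a chlorine atom in the chloro member. In each member the left-hand side holds two molecules: the azomethine ylide, with N2 bonded to C5 and double-bonded to C9, and an alkyne, with C6 triple-bonded to C7. The right-hand side holds one molecule, a five-membered ring of N2, C5, C6, C7 and C9. Two bonds stand there that the left-hand side lacks: C9-C7 and C5-C6. No bond is gone outright: C9-N2 drops to a single bond and C7-C6 drops to a double bond. On each side the changed group sits directly on C6, itself an atom whose bonds change.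

Both reaction energies are defined alike: the difference between the separate, relaxed molecules of the two sides, with the left-hand side subtracted; the structures of reactants and products were optimised once, at B3LYP-D3(BJ)/def2-SVP, and both levels use them; lower means further towards the negative; at 1.0 kcal/mol or less apart, two reaction energies are too close to call; neither the kind of energy nor the medium changes: each number is an electronic reaction energy in the gas phase.

For the reaction energy at B3LYP-D3(BJ)/def2-SVP the calculation returns -86.5 kcal/mol for the methylthio member and -91.4 kcal/mol for the chloro member: the chloro member is lower in reaction energy by 4.9 kcal/mol.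

At ωB97M-V/def2-TZVP, -87.7 kcal/mol is computed as the reaction energy of the methylthio member, -93.3 kcal/mol as that of the chloro member; the two differ by 5.6 kcal/mol, with the chloro member the lower.

Run the chloro member's reaction forwards and the methylthio member's backwards, on paper: the energy of that exchange is the chloro member's reaction energy less the methylthio member's.

The methylthio member's reaction energy shifts by -1.2 kcal/mol between B3LYP-D3(BJ)/def2-SVP and ωB97M-V/def2-TZVP; the chloro member's shifts by -1.9 kcal/mol; the difference reads -4.9 kcal/mol at B3LYP-D3(BJ)/def2-SVP and -5.6 kcal/mol at ωB97M-V/def2-TZVP and so changes by 0.7 kcal/mol.

Within the class (876 counted pairs from 582 reactions), the median sizes are 3.6 kcal/mol for the shift of a reaction energy and 0.9 kcal/mol for the change of a difference; in eight pairs out of ten the change stays at 2.0 kcal/mol or less; a lower member is named at B3LYP-D3(BJ)/def2-SVP in 763 pairs; at ωB97M-V/def2-TZVP that member stays lower in 737, gives way in 1, and the call is too close in 25; this pair is one of the pairs counted for the class.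

Looking ahead to the next pair of this class, estimate the difference at ωB97M-V/def2-TZVP by the one at B3LYP-D3(BJ)/def2-SVP; eight times out of ten the two lie within 2.0 kcal/mol; in 737 of the 763 ranked pairs the lower member stays the same; single reaction energies are shifted at least twice as much, 3.6 kcal/mol against 0.9 kcal/mol in the median; what is measured is the change of level, not the error of either level.

For this pair the rule is off by 0.7 kcal/mol, a miss within the 2.0 kcal/mol that covers eight pairs in ten; the ranking is the same both times: the chloro member lies lower at B3LYP-D3(BJ)/def2-SVP and at ωB97M-V/def2-TZVP.

How often such an estimate holds was counted on some computed cases of the class; for further cases it may hold less often.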